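Notes to self on the addition of methane to an azadiene. Start from the drawings. The larger partner is `[H]/N=C(C)/C(N)=C\C`, with labels `[H]/[N:3]=[C:5](C)/[C:1](N)=[CH:2]\C`. Its reacting chain runs N3, C5, C1, C2. N3 is an imine nitrogen that carries one hydrogen. C5 carries a methyl group, C1 carries an amino group, and C2 carries a hydrogen and a methyl group. The other partner is methane, `[CH4:7]`, which lends the carbon C7 and the hydrogen H7. The product is `C/C(N)=C(\N)C(C)C`.

Bond bookkeeping next. C2-C7 forms and N3-H7 forms, while C7-H7 breaks. Inside the chain, C5-N3 drops to a single bond, C1-C5 rises to a double bond, and C2-C1 drops to a single bond. The reacting atoms C7, H7, N3, C5, C1 and C2 make a ring of six atoms at the transition state.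

What would one say from the structures alone? The forecaster pictured N3 as the basic site that would pull H7 off like a proton. It reasoned that C2 would be the end that accepts the methyl carbon, and that the amino group on C1 would feed electron density toward C2 and make it a poorer acceptor. The forecaster judged methane to be the worst possible partner, since its bond to hydrogen was thought to be strong, nonpolar and unable to support any charge on C7. A very high barrier was therefore expected. The forecaster thought the hydrogen shift would be the easier motion and the carbon-carbon bond the hard one, so C7-H7 should stretch before C2-C7 closes. It expected a late transition state, with the hydrogen largely handed over and the new carbon-carbon bond still long. The whole change should run as one stage with no intermediate.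

Now the calculation. Conventions for later: what follows is electronic energy at B3LYP-D3(BJ)/def2-SVP in the gas phase wherever nothing else is named, with each barrier counted from the complex of the two partners; the bond orders are of Wiberg's kind, in the IAO basis.

The place to look is the top of the profile, where H7 sits between C7 and N3. 43% into the stretch of the path in which the bonds change, the electronic energy at B3LYP-D3(BJ)/def2-SVP in the gas phase stands at 51.9 kcal/mol above the complex of the two partners; C2-C7 is 2.40 Å long (bond order 0.33), N3-H7 is 1.21 Å long (0.55), C7-H7 is 1.50 Å long (0.36). That top corresponds to a 51.9 kcal/mol barrier in electronic energy above the complex of the two partners at B3LYP-D3(BJ)/def2-SVP in the gas phase. Single points on the same geometries yield a 57.8 kcal/mol barrier in electronic energy above the complex of the two partners at ωB97M-V/def2-TZVP//B3LYP-D3(BJ)/def2-SVP in the gas phase. On the height, the blind forecast of 60.0 kcal/mol for the barrier in electronic energy above the complex of the two partners at B3LYP-D3(BJ)/def2-SVP in the gas phase came out 8.1 kcal/mol too high.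

Where does this saddle point lie among the bond changes? The blind forecast that the transition state would be late does not hold: judged by how far the bond changes have come, the transition state is central.

Past the top, the thing to watch is the distance between C2 and C7, alongside what remains between C7 and H7. 75% into the stretch of the path in which the bonds change, the electronic energy at B3LYP-D3(BJ)/def2-SVP in the gas phase stands at 34.2 kcal/mol above the complex of the two partners; C2-C7 is 2.12 Å long (bond order 0.79), N3-H7 is 1.02 Å long (0.84), C7-H7 is 1.86 Å long (0.06).

Regarding the profile as a whole, the blind forecast that the path would run in one stage holds: the path runs in one stage. As to the sequence of the two bonds at C7, the forecast that C7-H7 would change before C2-C7 along the path has the numbers leaning its way: they put C7-H7 ahead, though not by enough on every measure for a firm call.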